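Which bonds change in this step, and how high is the climb?

Let's begin with the drawing: `CC(=O)OC[C:9]([C-:6](C#N)[N+:5](C)=[CH2:8])=[O:4]>>CC(=O)OC[C:9]1=[C:6](C#N)[N:5](C)[CH2:8][O:4]1`. On the left, N5 carries a methyl group, a double bond to the methylene end C8 and a positive formal charge. Its neighbour C6 holds the negative formal charge, and the cyano group sits on C6. C6 is also joined to C9, the carbonyl carbon, whose oxygen is O4. The acetate ester side chain hangs from C9.

As drawn, from left to right, this step is a ring closure of an acyl azomethine ylide to a 4-oxazoline.

Now compare the two sides. The product as drawn holds a five-membered ring with one oxygen and one nitrogen in it. C8-O4 forms. N5-C8 drops to a single bond, C9-O4 drops to a single bond, and C6-C9 rises to a double bond. The formal charges of the left side are gone on the right.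

That leaves several open questions. How far has the new bond come at the saddle point? Where do the other three bonds stand there? What happens to the charge on the two atoms being joined?

A word on terms comes ahead of the answers: charges are IAO charges and bond orders are Wiberg bond orders in the IAO basis, at B3LYP-D3(BJ)/def2-SVP. The saddle-point geometry shows C8-O4 measuring 2.01 Å at the transition state, and the path ends with C8-O4 measuring 1.46 Å at the product end of the path. The optimised saddle point has C8-O4 with a bond order of 0.38 at the transition state. C8-O4 stands at 35% of its change in bond order. The other three bonds show C6-C9 with a bond order of 1.35, N5-C8 with a bond order of 1.44 and C9-O4 with a bond order of 1.45. The saddle point is early, and the path has a single stage.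

The charge at the methylene end runs from -0.18 e on C8 at the reactant end of the path to -0.02 e on C8 at the transition state. At the carbonyl oxygen it runs from -0.47 e on O4 at the reactant end of the path to -0.43 e on O4 at the transition state.

Now for the energy. Unless something else is named, an energy here is an electronic energy at ωB97M-V/def2-TZVP on geometries from B3LYP-D3(BJ)/def2-SVP in the gas phase, and a barrier is counted from the reactant at its lowest located minimum. How high is the climb to this saddle point? The calculation gives a barrier of 5.6 kcal/mol in electronic energy above the reactant at its lowest located minimum at ωB97M-V/def2-TZVP//B3LYP-D3(BJ)/def2-SVP in the gas phase. Does a surrounding medium change that height? Going from the gas phase to the SMD (solvation model based on density) continuum model of acetonitrile at B3LYP-D3(BJ)/def2-SVP, in electronic energy, raises the barrier, counted from the reactant at its lowest located minimum, by 1.3 kcal/mol. And where does the step end? It ends at a reaction energy of -9.6 kcal/mol in electronic energy between the separate, relaxed molecules of the two sides at ωB97M-V/def2-TZVP//B3LYP-D3(BJ)/def2-SVP in the gas phase.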